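How does this reaction run, bond by bond, from the two molecules on the left to the ring on the right?

Let us begin at the reactant end of the path, where every bond still stands as drawn on the left of the reaction: `[CH2:8]=[N+:6]=[N-:1].CC(=O)OC[C:2]1=[CH:5]CCC1>>CC(=O)OC[C@@:2]12CCC[C@@H:5]1[N:1]=[N:6][CH2:8]2`. Take the left side slowly. One molecule, `[CH2:8]=[N+:6]=[N-:1]`, is a chain of three atoms: C8 carries two hydrogens and is doubly bonded to N6, and N6 is doubly bonded to N1, with the formal positive charge on N6 and the formal negative charge on N1. The other molecule, `CC(=O)OC[C:2]1=[CH:5]CCC1`, is a five-membered carbon ring with one double bond, C2-C5. C5 carries one hydrogen, and C2 carries a side chain: a methylene group joined to the oxygen of an acetate ester.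

Now the right side. C8 is bonded to C2 and N1 is bonded to C5, so two bonds form, C8-C2 and N1-C5. C8-N6 drops to a single bond, and C2-C5 drops to a single bond as well. The five atoms C8, N6, N1, C5 and C2 now make up a new ring, fused to the old carbon ring along C2-C5. C2 ends up with four carbon neighbours, and C5 keeps its hydrogen. The ester side chain stays on C2 untouched.

The step drawn here, read from left to right, is a 1,3-dipolar cycloaddition of a diazo compound to an alkene.

Now we can walk along the path, and two conventions come in. To read the energies ahead, unless the sentence names something else, read every energy as electronic energy at B3LYP-D3(BJ)/def2-SVP in the gas phase and every barrier as measured from the complex of the two partners. For the bonds, the charges are IAO charges and the bond orders are of Wiberg's kind, in the IAO basis. The pairs to watch are C8 with C2 and N1 with C5.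

Where on the path does the transition state lie? The transition state is reached at 37% of the stretch of the path in which the bonds change. Look there at C8-C2 and N1-C5: 37% of the way along the stretch of the path in which the bonds change, the electronic energy at B3LYP-D3(BJ)/def2-SVP in the gas phase lies 19.7 kcal/mol above the complex of the two partners; C8-C2 measures 2.25 Å (bond order 0.35), N1-C5 measures 2.28 Å (0.30).

How high is that transition state? The calculation gives a barrier of 19.7 kcal/mol above the complex of the two partners, in electronic energy at B3LYP-D3(BJ)/def2-SVP in the gas phase. Right beside it stands a barrier of 22.6 kcal/mol above the complex of the two partners, in electronic energy at ωB97M-V/def2-TZVP//B3LYP-D3(BJ)/def2-SVP in the gas phase.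

How far have the two forming bonds come at the transition state? Early or late is judged here by the bond orders: on average the two forming bonds have come 33% of their way at the transition state (early under 40%, late over 60%), which makes it early; the place on the way, in per cent of the stretch, is a second measure.

The path has a single stage.

Stay with the same two pairs, C8 with C2 and N1 with C5: 99% of the way along the stretch of the path in which the bonds change, the electronic energy at B3LYP-D3(BJ)/def2-SVP in the gas phase lies 21.4 kcal/mol below the complex of the two partners; C8-C2 measures 1.59 Å (bond order 0.95), N1-C5 measures 1.65 Å (0.89).

At 99% of that stretch the path is not yet at its end: the energy there lies 6.7 kcal/mol above the minimum at the product end of the path.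

The calculation finds a reaction energy of -28.1 kcal/mol between the minima at the two ends of the path, in electronic energy at B3LYP-D3(BJ)/def2-SVP in the gas phase. On the same geometries the more reliable ωB97M-V/def2-TZVP gives this step a reaction energy of -35.3 kcal/mol.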